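`CC(C)[N:8]=[N+:9]=[N-:6].C[C:7]1=[CH:3]C1>>CC(C)[N:8]1[N:9]=[N:6][C@@H:3]2C[C@:7]12C`

`Clc1cccc([N:8]=[N+:9]=[N-:6])c1.C[C:7]1=[CH:3]C1>>C[C@@:7]12C[C@@H:3]1[N:6]=[N:9][N:8]2c1cccc(Cl)c1`

Each of the two reactions drawn here, read from left to right, is a 1,3-dipolar cycloaddition of an azide to an alkene.

One thing differs between the two: the group on N8, isopropyl in the isopropyl member and 3-chlorophenyl in the 3-chlorophenyl member. In the isopropyl member it is attached through its middle carbon; in the 3-chlorophenyl member it is attached through a benzene ring carbon, with chlorine meta to that carbon. In both, the group sits directly on N8, an atom that gains a bond. Each azide is a chain of three nitrogens, N8, N9 and N6, with a formal plus charge on N9 and a formal minus charge on N6. The partner is the same in both members: a cyclopropene with its double bond between C7 and C3, a methyl group on C7, a hydrogen on C3, and a methylene as the third ring atom. Two bonds form, N8-C7 and N6-C3. No bond breaks outright: N8-N9 drops to a single bond, and C7-C3 drops to a single bond. Each product is a bicycle: a five-membered ring of N8, N9, N6, C3 and C7, with a double bond between N9 and N6, fused at C7-C3 to the three-membered carbon ring. The methyl group stays on C7, and the varied group stays on N8.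

The geometries come from B3LYP-D3(BJ)/def2-SVP for both levels; electronic energy and the gas phase apply to every barrier here; no lower barrier is named where the two lie within 1.0 kcal/mol; both members' barriers are counted from the separated molecules.

For the isopropyl member the barrier at B3LYP-D3(BJ)/def2-SVP is 9.5 kcal/mol, for the 3-chlorophenyl member it is 9.0 kcal/mol; the gap, 0.5 kcal/mol, is too close to call.

The barriers at B3LYP-D3(BJ)/def2-TZVP are 13.4 kcal/mol for the isopropyl member and 12.1 kcal/mol for the 3-chlorophenyl member, a gap of 1.3 kcal/mol with the 3-chlorophenyl member as the lower.

Between B3LYP-D3(BJ)/def2-SVP and B3LYP-D3(BJ)/def2-TZVP the two barriers move by +3.9 kcal/mol (the isopropyl member) and +3.1 kcal/mol (the 3-chlorophenyl member): the gap (the 3-chlorophenyl member's barrier less the isopropyl member's) goes from -0.5 kcal/mol to -1.3 kcal/mol and so moves by 0.8 kcal/mol.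

Across 837 counted pairs of 758 reactions in this class, a barrier's move has a median size of 4.2 kcal/mol, a gap's move one of 0.5 kcal/mol, and eight of ten gaps move by no more than 1.0 kcal/mol; taken over the 487 pairs whose gap is called at B3LYP-D3(BJ)/def2-SVP: the same order at B3LYP-D3(BJ)/def2-TZVP in 395, the other order in none, too close to call in 92; this pair is among those counted.

Turning to a further pair of the class, the estimate of the gap at B3LYP-D3(BJ)/def2-TZVP is the gap at B3LYP-D3(BJ)/def2-SVP, to within 1.0 kcal/mol in eight cases of ten; a barrier by itself moves by 4.2 kcal/mol in the median, at least twice as far as a gap (0.5 kcal/mol); the 1.0 kcal/mol comes from the spread of the gaps' moves and says nothing of the error of either level.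

Worked on this pair: a move of 0.8 kcal/mol, within the allowance of 1.0 kcal/mol; and an order that cannot be called at B3LYP-D3(BJ)/def2-SVP is called at B3LYP-D3(BJ)/def2-TZVP: the lower barrier is the 3-chlorophenyl member's.

How often such an estimate holds was counted on some computed cases of the class; for further cases it may hold less often.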